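Start with what sits around the reacting atoms in `C[C@@:5]1(c2ccc(F)cc2)[CH2:9][C:2](=O)[O:4]1>>C[C:5](c1ccc(F)cc1)=[CH2:9].O=[C:2]=[O:4]`: C5 carries a methyl group and a phenyl ring with fluorine para to C5, C9 is a plain methylene, C2 is a carbonyl carbon, and O4 is the ring oxygen. As drawn, from left to right, this step is a loss of carbon dioxide from a beta-lactone ([2+2] cycloreversion to an alkene).

Note to self on the reactant: one molecule, with a four-membered ring running C5, C9, C2, O4 and back to C5. C5 is a stereocentre as drawn, with four different groups on it: methyl, the fluorophenyl ring, O4 and C9. C2 has three neighbours: C9, O4 and the carbonyl oxygen, which has no label and stands outside the ring. C5 and C2 share two ring neighbours, O4 and C9. C9 bears nothing beyond its two hydrogens.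

Four bonds change. Two break: C9-C2 and C5-O4. These two share no atom, and cutting both leaves two fragments, C5 with C9 and C2 with O4. Nothing forms between atoms that were apart in the reactant. The other two changes sit on bonds already there: C9-C5 rises to a double bond, and O4-C2 rises to a double bond. The methyl group, the fluorophenyl ring and the carbonyl oxygen's link to C2 are absent from the list of changing bonds.

New on the right, where one molecule has become two: in the alkene `[CH2:9]=[C:5](C)c1ccc(F)cc1`, C5 bears the methyl group, the fluorophenyl ring and a double bond to C9, a terminal methylene; in `O=[C:2]=[O:4]`, C2 bears two double bonds to oxygen, one of them to O4.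

Counted from the reactant at its lowest located minimum; in this class one molecule passes through the saddle point; all at B3LYP-D3(BJ)/def2-SVP, geometries and harmonic frequencies too, as an ideal gas at 298.15 K and 1 atm. Added here are the changes in zero-point energy and thermal enthalpy and the entropy term, which is minus the temperature times the change in entropy. 30.0 kcal/mol in electronic energy, 27.5 kcal/mol in free energy: a correction of -2.5 kcal/mol. The entropy term alone comes to -0.8 kcal/mol: a single molecule keeps its translation and nearly all its rotation on the way to the saddle point. 170 reactions of the class are counted: their median correction is -2.9 kcal/mol, and four of five run from -3.4 kcal/mol to -2.3 kcal/mol; here it lies inside that range. For a further reaction of the class: its electronic barrier less 2.9 kcal/mol, margin 0.6 kcal/mol: enough in at least four of five counted reactions. Here: 27.1 kcal/mol with the median correction, 27.5 kcal/mol by the calculation: 0.4 kcal/mol apart, inside the margin.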